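`COB(OC)[C:3]1=[CH:2][C@@H:8]2[C:10](C)=[CH:11][C@H:7]1[C:4](=O)[O:9]2>>COB(OC)[c:3]1[cH:7][cH:11][c:10](C)[cH:8][cH:2]1.O=[C:4]=[O:9]`

`CC(C)(C)[C:3]1=[CH:2][C@H:8]2[C:10](C)=[CH:11][C@@H:7]1[C:4](=O)[O:9]2>>CC(C)(C)[c:3]1[cH:7][cH:11][c:10](C)[cH:8][cH:2]1.O=[C:4]=[O:9]`

The two reactions shown share their class: either one, taken from left to right as drawn, is a retro-Diels-Alder loss of carbon dioxide from the bicyclic adduct of a 2-pyrone and an alkyne.

The dimethoxyboryl member and the tert-butyl member share one skeleton on the left-hand side: a six-membered carbon ring spanned by a bridge of a carbonyl carbon and an oxygen. In the ring, C3-C2 and C11-C10 are the double bonds, and a methyl group stands on C10. The bridge joins C7 to C8 through C4 and O9. On the right-hand side of each reaction stand two separate molecules: a benzene ring with two substituents, and carbon dioxide.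

Between the two sides, C7-C4 breaks and C8-O9 breaks, and the bridge is gone from the ring. O9-C4 rises to a double bond in the carbon dioxide. In the ring, C7-C3, C7-C11, C10-C8 and C8-C2 gain double-bond character, while C3-C2 and C11-C10 are double bonds on the left and benzene ring bonds on the right.

The one group that is changed stands on C3. In the dimethoxyboryl member it is a boron atom bearing two methoxy groups; in the tert-butyl member it is a carbon atom bearing three methyl groups. On the left-hand side, C3 is bonded to C7, the atom that loses C4, and C2 lies between C3 and C8, the atom that loses O9. C3 is also an atom of C7-C3 and C3-C2, whose bonds differ between the two sides. On the right-hand side the group stands on the benzene ring at C3, across the ring from C10, and the carbon dioxide is the same molecule in both members.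

Two reaction energies within 1.0 kcal/mol of each other are too close to call; otherwise the more negative one is named as the lower; the structures of reactants and products were optimised once, at B3LYP-D3(BJ)/def2-SVP, and both levels use them; neither the kind of energy nor the medium changes: each number is an electronic reaction energy in the gas phase; either member's reaction energy is a difference between the separate, relaxed molecules of the two sides: right-hand side less left-hand side.

At M06-2X/def2-TZVP, -42.0 kcal/mol is computed as the reaction energy of the dimethoxyboryl member, -40.8 kcal/mol as that of the tert-butyl member, so that the dimethoxyboryl member lies 1.2 kcal/mol lower.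

At ωB97M-V/def2-TZVP the dimethoxyboryl member shows a reaction energy of -39.7 kcal/mol, the tert-butyl member one of -38.4 kcal/mol; the dimethoxyboryl member's reaction energy is the lower of the two, by 1.3 kcal/mol.

The difference, the tert-butyl member's reaction energy less the dimethoxyboryl member's, is itself a reaction energy: that of a formal exchange, the tert-butyl member's reaction run forwards and the dimethoxyboryl member's run backwards.

The step from M06-2X/def2-TZVP to ωB97M-V/def2-TZVP changes the reaction energy of the dimethoxyboryl member by +2.3 kcal/mol and that of the tert-butyl member by +2.4 kcal/mol; that takes the difference from +1.2 kcal/mol to +1.3 kcal/mol: a change of 0.1 kcal/mol.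

For 329 counted pairs from 247 reactions of the class, this change of level shifts a reaction energy by 2.7 kcal/mol and the difference within a pair by 0.2 kcal/mol, median sizes; in eight pairs out of ten the difference changes by at most 0.3 kcal/mol; ranking is possible at M06-2X/def2-TZVP for 245 pairs: at ωB97M-V/def2-TZVP the ranking comes out the same in 231, opposite in none, too close to call in 14; this pair was itself counted for the class.

If a pair is a new one of this class, take the difference as it stands at M06-2X/def2-TZVP and use that value at ωB97M-V/def2-TZVP: eight pairs out of ten stay within 0.3 kcal/mol; the ranking is kept in 231 of 245 ranked pairs; one reaction energy alone shifts by 2.7 kcal/mol in the median, at least double the 0.2 kcal/mol of a difference; agreement between the two settings is counted; the accuracy of either level is a separate matter.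

For this pair the rule is off by 0.1 kcal/mol, a miss within the 0.3 kcal/mol that covers eight pairs in ten; at M06-2X/def2-TZVP as at ωB97M-V/def2-TZVP, the lower reaction energy belongs to the dimethoxyboryl member.

How often such an estimate holds was counted on some computed cases of the class; for further cases it may hold less often.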